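What sits on the reacting atoms? In `C[C:5]#[N+:1][O-:7]` a methyl group stands on C5, C5 is triply bonded to N1 with its formal positive charge, and N1 carries O7 with its formal negative charge. In `COC[C:2]#[CH:3]` the triple bond joins C3, which bears one hydrogen, to C2, which bears a methoxymethyl group.

What does the drawing ask of these atoms? The whole step reads `C[C:5]#[N+:1][O-:7].COC[C:2]#[CH:3]>>COC[c:2]1[o:7][n:1][c:5](C)[cH:3]1`. Here C5-C3 forms and O7-C2 forms. The methoxymethyl group stands on C2 beside O7 in the product, and the methyl group stands on C5 beside N1. The product `COCc1cc(C)no1` holds a five-membered ring.

The step drawn here, read from left to right, is a 1,3-dipolar cycloaddition of a nitrile oxide to an alkyne.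

What should the step cost, and what should it pay? The forecaster reasoned that the barrier would come from the energy needed to bend the linear dipole and distort the alkyne. It expected good orbital overlap to offset part of that cost. The forecaster judged that the methoxymethyl group would neither activate nor deactivate the alkyne much. It reasoned that the methyl group should raise the barrier slightly. The forecaster expected the step to release energy. It reasoned that two pi bonds would be traded for two sigma bonds and that the new ring should add to the gain.

How high is the climb? Unless the sentence names something else, read every energy as electronic energy at ωB97M-V/def2-TZVP on geometries from B3LYP-D3(BJ)/def2-SVP in the gas phase and every barrier as measured from the separated molecules. The calculation gives a barrier of 13.3 kcal/mol above the separated molecules, in electronic energy at ωB97M-V/def2-TZVP//B3LYP-D3(BJ)/def2-SVP in the gas phase. The blind forecast of 13.0 kcal/mol for the barrier in electronic energy above the separated molecules at ωB97M-V/def2-TZVP//B3LYP-D3(BJ)/def2-SVP in the gas phase was 0.3 kcal/mol too low, which counts as a hit.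

Does that figure depend on the method? Level after level on the same structures (the saddle point and the minima on both sides, from B3LYP-D3(BJ)/def2-SVP), the barrier in electronic energy above the separated molecules in the gas phase reads 9.3 kcal/mol at B3LYP-D3(BJ)/def2-SVP, 11.5 kcal/mol at B3LYP-D3(BJ)/def2-TZVP, 13.0 kcal/mol at ωB97X-D/def2-SVP, 15.3 kcal/mol at ωB97X-D/def2-TZVP and 13.3 kcal/mol at ωB97M-V/def2-TZVP. Set against the first of these values, from B3LYP-D3(BJ)/def2-SVP to B3LYP-D3(BJ)/def2-TZVP//B3LYP-D3(BJ)/def2-SVP the barrier, counted from the separated molecules, rises by 2.2 kcal/mol; both barriers are in electronic energy in the gas phase. In a second comparison, from B3LYP-D3(BJ)/def2-SVP to ωB97X-D/def2-SVP//B3LYP-D3(BJ)/def2-SVP the barrier, counted from the separated molecules, rises by 3.7 kcal/mol; both barriers are in electronic energy in the gas phase. In a third, from B3LYP-D3(BJ)/def2-SVP to ωB97X-D/def2-TZVP//B3LYP-D3(BJ)/def2-SVP the barrier, counted from the separated molecules, rises by 6.0 kcal/mol; both barriers are in electronic energy in the gas phase.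

What does a surrounding medium do to the climb? The calculation tries two solvents, each with two continuum models. For the first solvent, the barrier, counted from the separated molecules, rises by 2.0 kcal/mol on the way from the gas phase into a conductor-like polarizable continuum model of acetonitrile, at B3LYP-D3(BJ)/def2-SVP, in electronic energy. With its second model, the barrier, counted from the separated molecules, rises by 1.7 kcal/mol on the way from the gas phase into the SMD (solvation model based on density) continuum model of acetonitrile, at B3LYP-D3(BJ)/def2-SVP, in electronic energy. For the other solvent, the barrier, counted from the separated molecules, rises by 1.1 kcal/mol on the way from the gas phase into a conductor-like polarizable continuum model of toluene, at B3LYP-D3(BJ)/def2-SVP, in electronic energy. With the second model here, the barrier, counted from the separated molecules, rises by 1.4 kcal/mol on the way from the gas phase into the SMD (solvation model based on density) continuum model of toluene, at B3LYP-D3(BJ)/def2-SVP, in electronic energy.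

Where does the step lead? The step has a reaction energy that comes to -82.0 kcal/mol between the minima at the two ends of the path, in electronic energy at ωB97M-V/def2-TZVP//B3LYP-D3(BJ)/def2-SVP in the gas phase. Beside it stands a reaction energy that comes to -77.8 kcal/mol between the minima at the two ends of the path, in electronic energy at B3LYP-D3(BJ)/def2-SVP in the gas phase. Third comes a reaction energy that comes to -85.4 kcal/mol between the separate, relaxed molecules of the two sides, in electronic energy at ωB97M-V/def2-TZVP//B3LYP-D3(BJ)/def2-SVP in the gas phase. The blind forecast of -68.0 kcal/mol for the reaction energy in electronic energy between the separate, relaxed molecules of the two sides at ωB97M-V/def2-TZVP//B3LYP-D3(BJ)/def2-SVP in the gas phase was 17.4 kcal/mol too high.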